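I start with the drawing. `CO[c:2]1o[cH:7][cH:8][cH:9]1.c1coc([CH:1]=[O:4])n1>>CO[C@@:2]12O[C@@H:7]([CH:8]=[CH:9]1)[C@@H:1](c1ncco1)[O:4]2` In the first molecule, a five-membered ring, C2 carries a methoxy group and the ring oxygen. That oxygen also joins C2 to C7, and C7 carries a hydrogen. In the second molecule, C1 is an aldehyde carbon, double-bonded to O4, with a five-membered ring holding nitrogen and oxygen on its other side. I count two bonds that form: C7-C1 and C2-O4. C1-O4 drops to a single bond. In the ring, C7-C8 and C9-C2 each drop to a single bond, and C8-C9 rises to a double bond. The old ring oxygen stays bonded to C2 and C7, so the product is bicyclic.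

The step drawn here, read from left to right, is a hetero-Diels-Alder reaction of a diene with a heterodienophile.

At the saddle point the reacting atoms form a ring of six atoms, and the shape is endo. The saddle point and the minima on both sides were optimised at B3LYP-D3(BJ)/def2-SVP. Every other level here is a single point on those geometries. How high is the barrier at the geometry's own level? What does each other level give, and how far does its barrier sit from that first value? I take these in turn.

What follows is electronic energy at B3LYP-D3(BJ)/def2-SVP in the gas phase, with each barrier counted from the separated molecules, wherever nothing else is named. The calculation gives a barrier that comes to 11.4 kcal/mol above the separated molecules, in electronic energy at B3LYP-D3(BJ)/def2-SVP in the gas phase. For the step as a whole it has a reaction energy of -0.5 kcal/mol between the separate, relaxed molecules of the two sides, in electronic energy at B3LYP-D3(BJ)/def2-SVP in the gas phase.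

Now one basis set after another, starting with B3LYP-D3(BJ)/6-31G(d). This single point yields a barrier that comes to 10.1 kcal/mol above the separated molecules, in electronic energy at B3LYP-D3(BJ)/6-31G(d)//B3LYP-D3(BJ)/def2-SVP in the gas phase. The two sides stand at a reaction energy of -2.2 kcal/mol between the separate, relaxed molecules of the two sides, in electronic energy at B3LYP-D3(BJ)/6-31G(d)//B3LYP-D3(BJ)/def2-SVP in the gas phase. I write down the shift: from B3LYP-D3(BJ)/def2-SVP to B3LYP-D3(BJ)/6-31G(d)//B3LYP-D3(BJ)/def2-SVP the barrier, counted from the separated molecules, falls by 1.3 kcal/mol; both barriers are in electronic energy in the gas phase.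

The second basis set is B3LYP-D3(BJ)/def2-TZVP. Here I have a barrier that comes to 15.0 kcal/mol above the separated molecules, in electronic energy at B3LYP-D3(BJ)/def2-TZVP//B3LYP-D3(BJ)/def2-SVP in the gas phase. The step comes to a reaction energy of 4.4 kcal/mol between the separate, relaxed molecules of the two sides, in electronic energy at B3LYP-D3(BJ)/def2-TZVP//B3LYP-D3(BJ)/def2-SVP in the gas phase. Again the shift: from B3LYP-D3(BJ)/def2-SVP to B3LYP-D3(BJ)/def2-TZVP//B3LYP-D3(BJ)/def2-SVP the barrier, counted from the separated molecules, rises by 3.6 kcal/mol; both barriers are in electronic energy in the gas phase.

I move to another functional, M06-2X/6-31G(d). The computed value is a barrier that comes to 10.0 kcal/mol above the separated molecules, in electronic energy at M06-2X/6-31G(d)//B3LYP-D3(BJ)/def2-SVP in the gas phase. Beside it stands a reaction energy of -9.1 kcal/mol between the separate, relaxed molecules of the two sides, in electronic energy at M06-2X/6-31G(d)//B3LYP-D3(BJ)/def2-SVP in the gas phase. For the shift, from B3LYP-D3(BJ)/def2-SVP to M06-2X/6-31G(d)//B3LYP-D3(BJ)/def2-SVP the barrier, counted from the separated molecules, falls by 1.4 kcal/mol; both barriers are in electronic energy in the gas phase.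

One level remains, ωB97M-V/def2-TZVP. It gives a barrier that comes to 11.6 kcal/mol above the separated molecules, in electronic energy at ωB97M-V/def2-TZVP//B3LYP-D3(BJ)/def2-SVP in the gas phase. The step has a reaction energy of -6.6 kcal/mol between the separate, relaxed molecules of the two sides, in electronic energy at ωB97M-V/def2-TZVP//B3LYP-D3(BJ)/def2-SVP in the gas phase. I close the list with the shift: from B3LYP-D3(BJ)/def2-SVP to ωB97M-V/def2-TZVP//B3LYP-D3(BJ)/def2-SVP the barrier, counted from the separated molecules, moves by 0.2 kcal/mol: the two values count as about the same; both barriers are in electronic energy in the gas phase.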